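`Cc1cccc([C:2]#[N+:1][S-:5])c1.[CH2:4]=[CH2:7]`

Start with what hangs on the reacting atoms. C2 carries a benzene ring with a methyl group in the meta position, N1 sits between C2 and S5 with a formal plus charge, and S5 is a bare end with a formal minus charge. The partner is plain ethylene, so C4 and C7 are two methylene ends with nothing on them. The reaction as drawn is `Cc1cccc([C:2]#[N+:1][S-:5])c1.[CH2:4]=[CH2:7]>>Cc1cccc([C:2]2=[N:1][S:5][CH2:7][CH2:4]2)c1`. As drawn, from left to right, this step is a 1,3-dipolar cycloaddition of a nitrile sulfide to an alkene. C2-C4 forms and S5-C7 forms in this step, while C2-N1 drops to a double bond and C4-C7 drops to a single bond. The product holds a five-membered ring.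

The forecaster reasoned that the nitrile sulfide should sit high in energy, with a weak link between nitrogen and sulfur. The forecaster thought the aryl group would be mostly a spectator, slightly raising the barrier and slightly trimming the energy released. Ethylene should add neither a penalty nor a narrower frontier gap. From the high-lying dipole the forecaster expected a low barrier and a large release of energy. It reasoned that two sigma bonds replacing two pi bonds should add to that release.

Now for the climb itself. Barriers are counted from the separated molecules; unless something else is named they are given in electronic energy, in the gas phase, at ωB97M-V/def2-TZVP//B3LYP-D3(BJ)/def2-SVP. The calculation finds a barrier in electronic energy above the separated molecules at ωB97M-V/def2-TZVP//B3LYP-D3(BJ)/def2-SVP in the gas phase that comes to 8.3 kcal/mol. On the height of the climb: the blind forecast of 10.0 kcal/mol for the barrier in electronic energy above the separated molecules at ωB97M-V/def2-TZVP//B3LYP-D3(BJ)/def2-SVP in the gas phase lies 1.7 kcal/mol over the calculated value and counts as a hit.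

That figure depends on where the count begins. The saddle point also stands at a barrier in electronic energy above the complex of the two partners at ωB97M-V/def2-TZVP//B3LYP-D3(BJ)/def2-SVP in the gas phase that comes to 12.4 kcal/mol. Counted from the complex of the two partners the barrier in electronic energy at B3LYP-D3(BJ)/def2-SVP in the gas phase is 5.6 kcal/mol higher than counted from the separated molecules. Keep basis-set superposition in mind: with a double-zeta basis, partners that sit close use each other's basis functions, so the complex and the saddle point both come out a few kcal/mol too low relative to the separated molecules.

Next, keep the geometries and change the method used to score them. The barrier in electronic energy above the separated molecules in the gas phase, always with the saddle point and the minima on both sides as optimised at B3LYP-D3(BJ)/def2-SVP, comes to 4.0 kcal/mol at B3LYP-D3(BJ)/def2-SVP, 6.1 kcal/mol at B3LYP-D3(BJ)/def2-TZVP, 8.5 kcal/mol at M06-2X/6-311+G(d,p), 9.1 kcal/mol at ωB97X-D/6-311+G(d,p) and 8.3 kcal/mol at ωB97M-V/def2-TZVP. Each of these can be set against the starting entry of that list. Keeping the functional, going from B3LYP-D3(BJ)/def2-SVP to B3LYP-D3(BJ)/def2-TZVP//B3LYP-D3(BJ)/def2-SVP, in electronic energy in the gas phase, raises the barrier, counted from the separated molecules, by 2.1 kcal/mol. Changing functional and basis at once, going from B3LYP-D3(BJ)/def2-SVP to M06-2X/6-311+G(d,p)//B3LYP-D3(BJ)/def2-SVP, in electronic energy in the gas phase, raises the barrier, counted from the separated molecules, by 4.5 kcal/mol. The remaining rescoring of this kind reads the same way: going from B3LYP-D3(BJ)/def2-SVP to ωB97X-D/6-311+G(d,p)//B3LYP-D3(BJ)/def2-SVP, in electronic energy in the gas phase, raises the barrier, counted from the separated molecules, by 5.1 kcal/mol.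

The solvent comes last, and each of two solvents has two continuum models. For the one, going from the gas phase to a conductor-like polarizable continuum model of toluene at B3LYP-D3(BJ)/def2-SVP, in electronic energy, raises the barrier, counted from the separated molecules, by 1.2 kcal/mol, and going from the gas phase to the SMD (solvation model based on density) continuum model of toluene at B3LYP-D3(BJ)/def2-SVP, in electronic energy, raises the barrier, counted from the separated molecules, by 1.5 kcal/mol. For the other, going from the gas phase to a conductor-like polarizable continuum model of acetonitrile at B3LYP-D3(BJ)/def2-SVP, in electronic energy, raises the barrier, counted from the separated molecules, by 2.4 kcal/mol, and going from the gas phase to the SMD (solvation model based on density) continuum model of acetonitrile at B3LYP-D3(BJ)/def2-SVP, in electronic energy, raises the barrier, counted from the separated molecules, by 2.1 kcal/mol.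

Where does the step lead? The path ends with a -48.5 kcal/mol reaction energy in electronic energy between the minima at the two ends of the path at ωB97M-V/def2-TZVP//B3LYP-D3(BJ)/def2-SVP in the gas phase. It also shows a -39.7 kcal/mol reaction energy in electronic energy between the minima at the two ends of the path at B3LYP-D3(BJ)/def2-SVP in the gas phase. The calculation adds a -52.6 kcal/mol reaction energy in electronic energy between the separate, relaxed molecules of the two sides at ωB97M-V/def2-TZVP//B3LYP-D3(BJ)/def2-SVP in the gas phase. The blind forecast of -52.0 kcal/mol for the reaction energy in electronic energy between the separate, relaxed molecules of the two sides at ωB97M-V/def2-TZVP//B3LYP-D3(BJ)/def2-SVP in the gas phase lies 0.6 kcal/mol over the calculated value and counts as a hit.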